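Here is the step, `[CH:2]#[N+:3][NH-:7].CN(Cc1ccccc1)[C:6]#[N:8]>>CN(Cc1ccccc1)[c:6]1[nH:7][n:3][cH:2][n:8]1`, and the bonds you have to make in it are C2-N8 and N7-C6. The step drawn here, read from left to right, is a 1,3-dipolar cycloaddition of a nitrile imine to a cyano group. What do you start from? Two molecules. One is a chain of three atoms, C2, N3 and N7, with a triple bond C2-N3; C2 carries one hydrogen, N3 carries a formal positive charge, and N7 carries a formal negative charge and one hydrogen. The other has its reacting atoms in the triple bond N8-C6, and C6 carries an amino group whose nitrogen bears a methyl group and a benzyl group. Which end meets which? The nitrogen end of the chain, N7, goes to the carbon C6, and the carbon end of the chain, C2, goes to the nitrogen N8. What has to break? Nothing is lost outright as drawn. Write the product ring with localised bonds and you see C2-N3 drop to a double bond, and N8-C6 drop to a double bond as well. What do you end with? One molecule, with a ring of five atoms, in which you read off C6, N7, N3, C2 and N8 in turn. Both N3 and N7 are neutral in that ring. The two reaction energies told here are taken between the separate, relaxed molecules of the two sides, as the product side's energy less the reactant side's; energies, geometries and harmonic frequencies alike come from B3LYP-D3(BJ)/def2-SVP, gas phase; in this class two molecules become one. The electronic reaction energy of this step, -87.0 kcal/mol, becomes -80.4 kcal/mol with zero-point energy: the correction amounts to +6.6 kcal/mol. Zero-point energy is what vibrations hold even at absolute zero; one molecule made from two has more vibrations than the two had together. For the 22,029 computed steps of whatever class in which two molecules become one, the largest with 28 non-hydrogen atoms, the correction has a median of +4.5 kcal/mol, and four in five lie between +3.4 kcal/mol and +5.6 kcal/mol; without a class to go by, the estimate is the electronic reaction energy plus 4.5 kcal/mol, give or take 1.1 kcal/mol. That margin comes from the classes counted, most of them cycloadditions, and holds less often outside them. Set apart as this class, 63 counted steps show a median correction of +5.4 kcal/mol, with +5.0 kcal/mol to +6.5 kcal/mol for four in five; this step lies over that range. The class's rule gives a further step's reaction energy with zero-point energy as its electronic reaction energy plus 5.4 kcal/mol, give or take 1.1 kcal/mol, as far as that range reaches from the median; a margin here is on the correction alone, not on the reaction energy's own accuracy. For this step the count of molecules alone leads to -82.5 kcal/mol, the calculation to -80.4 kcal/mol: a gap of 2.1 kcal/mol, outside the count's margin of 1.1 kcal/mol. By the class's median, -87.0 kcal/mol plus 5.4 kcal/mol, the estimate for this step is -81.6 kcal/mol: a gap of 1.2 kcal/mol to the computed -80.4 kcal/mol, outside the class's margin of 1.1 kcal/mol; on this step the class's rule is the closer of the two.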